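Start at the reactant end of the path, where nothing has moved yet and the molecule is the left side of this drawing: `FC(F)(F)c1cccc([C:3]2=[CH:9][CH:5]=[CH:4]C[CH2:2]2)c1>>FC(F)(F)c1cccc([C:3]2=[CH:2]C[CH2:4][CH:5]=[CH:9]2)c1`.

The step drawn here, read from left to right, is a [1,5]-sigmatropic hydrogen shift.

Notes on what I am looking at. The reactant is a six-membered carbon ring with two conjugated double bonds and a substituted benzene ring attached to it. Going round the ring by labels: C3 is double-bonded to C9, C9 is singly bonded to C5, C5 is double-bonded to C4, C4 is singly bonded to an unlabelled methylene carbon, that methylene is bonded to C2, and C2 closes back onto C3. So the diene runs C3, C9, C5, C4, and C2 is the saturated ring carbon next to C3. C2 is itself a methylene: it holds H2 and one other hydrogen.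

The one substituent on the reacting carbons stands on C3. It is a benzene ring with a trifluoromethyl group meta to the ring carbon bonded to C3. C9, C5 and C4 each carry one hydrogen and no other group, and no atom but carbon and hydrogen stands at any of these positions. The unlabelled methylene is the neighbour of both C2 and C4, and none of its bonds is on the list of changes.

What has to change: H2 moves from C2 to C4. H2-C2 breaks and H2-C4 forms. Along the chain C2, C3, C9, C5, C4 the double bonds shift. C2-C3 rises to a double bond. C9-C5 rises to a double bond. C3-C9 drops to a single bond. C5-C4 drops to a single bond. No carbon-carbon bond forms or breaks, and the product is again a six-membered carbon ring with two conjugated double bonds.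

On the product side the diene runs C2, C3, C9, C5. C4 is now the methylene, holding the former H2 and its other hydrogen, and it stands beside the unlabelled methylene. C2 keeps one hydrogen. The aryl group stays on C3. In the reactant C3 is an end of the diene; in the product it is an inner diene carbon, with C2 as the end beside it.

Energies are electronic, at B3LYP-D3(BJ)/def2-SVP in the gas phase, counted from the minimum at the reactant end of the path; how far a bond has come means the share made of its change in Wiberg bond order between the path's two ends. This step's barrier is 43.4 kcal/mol and its reaction energy +0.9 kcal/mol. The saddle point has H2-C4 at 1.51 Å (bond order 0.44) and H2-C2 at 1.52 Å (bond order 0.44). On the mean the two forming and breaking bonds have come 50% of their way at the saddle point; the 508 steps of its class computed alike show a median of 49%, eight of ten between 47% and 51%: this step lies at the upper edge of that span, within a point of its end. Cut in two at their median reaction energy, -3.4 kcal/mol, these steps stand so: the half with the lower reaction energies has its saddle points at a median of 49%, the other half at 50%: within a point of each other: in this class the two halves do not part; this step is of the half with the higher reaction energies. Beside two other classes computed alike, from the most downhill on, each with its median reaction energy and the median of how far the bonds have come at its saddle points: 45 steps of the kind an addition of a singlet carbene to an alkyne (a cyclopropene forms): -66.8 kcal/mol, 26%; 209 steps of the kind a four-electron ring opening of a 2H-oxete: -27.6 kcal/mol, 48%; this step's own class, 508 steps: -3.4 kcal/mol, 49%. In this step's class the bonds have come within 2 points of the class's median in eight of ten or more of the steps: so much to allow for on a next step of the class.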